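`CC(C)/[CH:3]=[S+:6]/[O-:5].C1CC1[CH:1]=[CH2:2]>>CC(C)[C@@H:3]1[S:6][O:5][C@H:1](C2CC2)[CH2:2]1`

`CC(C)/[CH:3]=[S+:6]/[O-:5].C1CC([CH:1]=[CH2:2])C1>>CC(C)[C@@H:3]1[S:6][O:5][C@H:1](C2CCC2)[CH2:2]1`

Read from left to right, both reactions drawn here are of one class: each is a 1,3-dipolar cycloaddition of a sulfine (a thiocarbonyl oxide) to an alkene.

In both reactions the dipole is the same sulfine: C3 carries a hydrogen and an isopropyl group and is double-bonded to S6, S6 bears a positive formal charge and is joined to O5, and O5 bears a negative formal charge. The three atoms C3, S6 and O5 make up the dipole, with S6 as its middle atom. The second partner in each reaction is a monosubstituted alkene, with C2 as its methylene end and C1 as its substituted carbon. Two bonds form, the same two in both members: C3-C2 forms between the carbon end of the dipole and the methylene end, and O5-C1 forms between the oxygen end and the substituted carbon. C3-S6 drops to a single bond and C2-C1 drops to a single bond. The one group that is changed is the substituent on C1: a three-membered carbon ring in the cyclopropyl member, a four-membered carbon ring in the cyclobutyl member. This ring is bonded directly to C1 through one of its carbons, on an atom that gains a bond. Each product is a neutral saturated ring of five atoms, running C3, S6, O5, C1, C2, with the isopropyl group on C3 and the carbon ring substituent on C1.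

No lower barrier is named where the two lie within 1.0 kcal/mol; the two barriers have one kind of zero: the separated molecules; the barriers are told at B3LYP-D3(BJ)/def2-SVP, in the gas phase, all of them; both kinds of energy are asked on one set of geometries, optimised at B3LYP-D3(BJ)/def2-SVP, with the harmonic frequencies from there; for the free energies every molecule counts as an ideal gas at 1 atm and 298.15 K; the free energy, unlike the electronic energy, counts that two separate molecules give up free motion to reach one saddle point.

For the cyclopropyl member the barrier in electronic energy is 8.1 kcal/mol, for the cyclobutyl member it is 6.7 kcal/mol; between the two lies a gap of 1.4 kcal/mol, the cyclobutyl member being the lower.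

The cyclopropyl member comes to a barrier of 22.6 kcal/mol in free energy, the cyclobutyl member to one of 21.1 kcal/mol; the cyclobutyl member's is the lower by 1.5 kcal/mol.

The cyclopropyl member's barrier moves by +14.5 kcal/mol from electronic energy to free energy, the cyclobutyl member's by +14.4 kcal/mol; the gap between the two, counted as the cyclobutyl member's barrier less the cyclopropyl member's, changes from -1.4 kcal/mol to -1.5 kcal/mol, by 0.1 kcal/mol.

For the 436 pairs counted in this class, which 356 reactions make up, by size, the median move is 14.8 kcal/mol for a barrier and 0.4 kcal/mol for a gap, and eight gaps of ten move by 0.8 kcal/mol or less; of the 297 pairs whose gap is called in electronic energy, the order is kept in free energy by 245, turned round by none and too close to call for 52; this pair is among those counted.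

With a further pair of the class in view, the gap in free energy is usually found within 0.8 kcal/mol of the gap in electronic energy; against a gap's 0.4 kcal/mol, a barrier's own median move is 14.8 kcal/mol: twice as much or more; these numbers are on the change of the kind of energy alone, not on how true the harmonic treatment is.

This pair's own move of the gap, 0.1 kcal/mol, lies within the 0.8 kcal/mol of eight in ten; and the order stands: the lower barrier is the cyclobutyl member's in electronic energy and in free energy.

How often such an estimate holds was counted on some computed cases of the class; for further cases it may hold less often.

The members are compared by their endo transition states, and the exo ones are left out. Oxidised sulfur needs a larger basis than def2-SVP. On the same geometries the more reliable ωB97M-V/def2-TZVP gives electronic barriers of 20.1 kcal/mol for the cyclopropyl member and 17.7 kcal/mol for the cyclobutyl member.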